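What does this step cost? The reaction as drawn is `c1([c:7]c2[nH]c3c(c4c(cc3)OC(C)(C=C4)C)c2cc1C)OC[CH:1]=[CH2:3]>>[CH2:3]1[CH:1]COc2c(C)cc3c([c:7]12)[nH]c1ccc2c(c31)C=CC(O2)(C)C`. What happens here is an attack of an aryl radical on an allyl group that makes a six-membered ring.

Look at the drawing. In the reactant, C7 is a ring carbon with no hydrogen, and it carries the unpaired electron. One neighbour of C7 is the ring carbon that bears the oxygen; the other is the carbon bonded to the ring nitrogen. The oxygen is tied through a methylene group to C1, and C1 is double-bonded to the terminal carbon C3. A methyl group stands on the ring carbon on the far side of the oxygen-bearing carbon. The ring with the two geminal methyl groups and its own double bond holds none of the labelled atoms.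

One bond forms, C3-C7, and none breaks. C3-C1 becomes a single bond, and in the product the unpaired electron stands on C1.

How near must C3 come to C7 in the transition structure, and how long is C3-C1 there? The calculation returns C3-C7 measuring 2.30 Å in the transition structure, with a C3-C1 length of 1.35 Å at the saddle point. Set beside that, the double bond of the reactant shows a C3-C1 separation of 1.32 Å at the reactant end. The new ring in the product has C3-C7 of length 1.51 Å at the product end, next to a C3-C1 distance of 1.48 Å at the end of the path.

Now the energies, in the setting: gas-phase electronic energy, with barriers measured from the minimum on the reactant side. Both energies and geometries were computed with OrbMol v2, which is a neural network potential.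

How high is the climb? The step has a barrier that comes to 7.5 kcal/mol. And where does it finish? The ring closure comes out at a reaction energy of -39.8 kcal/mol between the minima at either end. The path began from a single initial conformer. The potential mimics ωB97M-V with def2-TZVPD.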